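The forecaster's first thought on seeing `[H]/N=C(/C)[NH:2][C:8](=O)[CH2:5]O` would be a four-centre elimination. Let us put the whole step on the board: `[H]/N=C(/C)[NH:2][C:8](=O)[CH2:5]O>>O[CH3:5].[H]/N=C(/C)[N:2]=[C:8]=O`. Reading the drawing ourselves, H2 sits on N2 in the reactant and on C5 in the product `O[CH3:5]`. N2-H2 breaks, C5-H2 forms, C5-C8 breaks, and N2-C8 rises to a double bond in `[H]/N=C(/C)[N:2]=[C:8]=O`.

Now the forecast, made from the structures alone. The forecaster reasoned that a small ring of reacting atoms should cost a good deal of energy. It argued that the hydrogen would have to be handed to a saturated carbon that has no lone pair to receive it, so that this carbon should take on carbanion character as it parts from the carbonyl carbon. The forecaster judged such a hydrogen shift tied to the cleavage of a carbon-carbon bond to be intrinsically costly. The hydroxyl group was expected to steady the developing negative charge only slightly. The forecaster thought the amidine substituent would make the hydrogen on nitrogen somewhat more acidic, and that it would bring the barrier down a little. On the geometry, the forecaster pictured the hydrogen between nitrogen and carbon, well removed from nitrogen. It expected the distance to carbon to be longer than usual for a hydrogen in transfer, because of the ring geometry. The forecaster concluded that the transition state should be late, since it expected the bond from nitrogen to hydrogen to be substantially broken and the carbon-carbon bond largely cleaved.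

The RGD1 data set gives the saddle point and the energies: electronic energies at B3LYP-D3/TZVP in the gas phase, each side as the set optimised it, each molecule on its own. Ours, on the set's geometries, are the bond orders (Wiberg, IAO basis) and the IAO charges, at B3LYP-D3(BJ)/def2-SVP. The set assigned the saddle point to this reaction with a trained classifier, and it reports no path followed from it at a DFT level.

We begin with the geometry, where the reacting atoms form a ring of four atoms at the saddle point. On the carbon side of the hydrogen, the optimised structure has C5-H2 measuring 1.37 Å at the transition state. The forecast of 1.45 Å for C5-H2 came out 0.08 Å too long, which counts as a hit. On the nitrogen side we find N2-H2 measuring 1.37 Å. For this second distance, the forecast of 1.35 Å for N2-H2 came out 0.02 Å too short, which counts as a hit. The remaining breaking bond of the ring appears as C5-C8 measuring 1.92 Å.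

Next we ask what the bond orders say about the same picture. The hydrogen carries a C5-H2 bond order of 0.32 and an N2-H2 bond order of 0.33. The ring is completed by a C5-C8 bond order of 0.47 and an N2-C8 bond order of 1.44. Turned into shares of each bond's change: C5-H2 has made 34% of its change in bond order, and N2-H2 has made 63% of its change in bond order. For the two bonds to the hydrogen, at the transition state, C5-H2 is less advanced than N2-H2. For the carbon-carbon bond, C5-C8 has made 50% of its change in bond order at the transition state. Over the set, the three forming and breaking bonds have made 49% of their change in bond order on average, and we also have a synchronicity of 0.84 at the transition state. As to where the saddle point lies between the two sides, the blind forecast that the transition state would be late does not hold: the saddle point is central.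

That leaves the energies. For the step as drawn, the data set has a reaction energy of 19.9 kcal/mol. The back reaction, methanol adding to the isocyanate carbon, faces a reverse barrier of 67.6 kcal/mol above the separate products. In the forward direction the calculation gives a barrier of 87.5 kcal/mol above the reactant. On that height, the blind forecast of 80.0 kcal/mol for the barrier came out 7.5 kcal/mol too low.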